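How high is the barrier when the naphthol half of this molecule swings past the quinoline half? Start with the drawing.

`c1cc[cH:5][c:10]2c1cc[c:2]([OH:7])[c:4]2-[c:3]1[cH:9]ccc2[c:8]1[n:6]ccc2`

A naphthol unit with a hydroxy group at C2 is bonded through C4 to C3, on the carbocyclic ring of a quinoline. C3 sits beside C8, a ring-fusion carbon bonded to the ring nitrogen N6, which carries no hydrogen. Start and end have the same bonds, and the moving part is C4-C3. The step is a turn around the bond that joins two aromatic rings, by way of the flat form. Around C4-C3, C10 belongs to a fused ring, C2 bears a hydroxy group, C9 bears a hydrogen and C8 belongs to a fused ring. Both geometries and energies stem from OrbMol v2, which is a neural network potential. In the flat form C2 lines up with C9, and C10 with C8. Keep those pairings in view for the walk through the turn.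

The forecaster, working only from the drawing and the motion, saw a crowded fused edge on each side of the moving bond. It pictured the hydroxyl hydrogen pointing at the lone pair of N6 at the start, closing a hydrogen-bonded ring that pulled the ring planes somewhat below perpendicular. In the flat form it set the fused edges together, with H5 aimed at N6 and O7 meeting H9 on the other edge. It judged the first contact tight but tolerable, as N6 carried no hydrogen and H5 could nestle against its lone pair with some weak attraction. The oxygen against H9 struck it as a moderate clash, eased by bending of the exocyclic bonds and buckling of both ring systems. It then added the loss of the hydrogen bond, broken early in the turn, to the steric cost and settled on a barrier well below that of a doubly substituted binaphthyl.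

Now for the calculation. Gas-phase electronic energy is meant, measured from the starting minimum. The path passes over a barrier of 31.7 kcal/mol. The path was traced from one initial conformer. End minus start is 0.0 kcal/mol, too little to call one the lower.

Geometry next, read along the path. The twist of one ring against the other moves from about 75° through 15° at the top to about 75°. At the top the dihedral angle C2-C4-C3-C8 comes to 172°. C4-C3 is 1.49 Å at the outset, 1.52 Å at the top and 1.49 Å at the finish. The angle C4-C3-C8 is 120° at the outset, 129° at the top and 120° at the finish. The contacts go in the notes as well. Where C2 passes C9, the nearest approach is O7···H9 at 2.01 Å. Where C10 passes C8, the nearest approach is H5···N6 at 2.11 Å.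

A caution to copy down before scoring anything. The potential approximates ωB97M-V with def2-TZVPD. Now the scorecard for the forecast. On the barrier the forecaster said 19.0 kcal/mol, which is 12.7 kcal/mol too low. On the twist at the start the forecaster named 58°, which is about 17° too narrow. A last line for these notes. The passage with C2 facing C8 was not computed.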